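Groups at the reacting atoms, read off `c1cncc([C:4](c2cccnc2)=[CH:5][CH2:1][N:9]=[N+:3]=[N-:7])c1>>c1cncc([C:4](c2cccnc2)([N:7]=[N+:3]=[N-:9])[CH:5]=[CH2:1])c1`: C4 carries two pyridine rings, each attached through the ring carbon two bonds away from the ring nitrogen. As drawn, from left to right, this step is a [3,3]-sigmatropic shift of an allylic azide (Winstein rearrangement).

The reactant is an allylic azide. Its carbon chain runs C4, C5, C1: C4 has a double bond to C5, C5 bears one hydrogen, and C1 is a methylene carbon. The azide is a chain of three nitrogens, N9, N3 and N7, drawn with two nitrogen-nitrogen double bonds. N9 sits on C1, N3 is formally positive, and N7 is the free end, formally negative. Read along the bonds, the reacting atoms run N7, N3, N9, C1, C5, C4, and the two ends of that run are the atoms that join. The new bond is N7-C4, and N9-C1 breaks. In the carbon chain, C5-C4 drops to a single bond and C1-C5 rises to a double bond.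

The product is a tertiary azide: C4 now bears N7 beside its two pyridine rings and C5, while C5 and C1 make up a terminal vinyl group. N9 is now the free end of the azide and carries the formal negative charge.

Both barriers count from the reactant at its lowest located minimum, at B3LYP-D3(BJ)/def2-SVP in the gas phase, with geometries and harmonic frequencies of that level; in this class one molecule passes through the saddle point. The zero-point energy is the vibrational energy left at absolute zero; the saddle point's share less the starting point's is added to the electronic barrier. This step shows 25.6 kcal/mol as electronic barrier and 24.0 kcal/mol with zero-point energy, hence a correction of -1.6 kcal/mol. Among 141 steps of this class the correction runs from -1.6 kcal/mol to -1.1 kcal/mol in four cases of five, with -1.3 kcal/mol as its median; the step told here lies at the lower end of that range. An estimate for a further step of the class: its electronic barrier with 1.3 kcal/mol taken off, give or take 0.3 kcal/mol; at least four counted steps in five bear that out. Here: 24.3 kcal/mol with the median correction, 24.0 kcal/mol by the calculation: 0.3 kcal/mol apart, inside the margin.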